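How high is the barrier for this step, and how long are the two changing bonds at its transition state?

Let us take it patiently, and begin with what the forecaster had in front of it. The forecaster saw the structures, the bonds that change and what was asked, but it saw no number of the calculation. The reaction as drawn is `CC(C)C[C@@H](C(Nc1nccs1)=O)[N:8]1Cc2ccccc2C1.[CH2:7]([Br:2])C=C>>C(C(C)C)[C@@H](C(Nc1nccs1)=O)[N+:8]1(Cc2ccccc2C1)[CH2:7]C=C.[Br-:2]`.

In kind, the step is a substitution of halide by a tertiary amine.

Read the drawing slowly. The substrate holds a five-membered ring fused to a benzene ring. The nitrogen of that ring is N8. Its third substituent is a carbon that bears an isobutyl side chain and an amide group, and the amide nitrogen is bonded to a thiazole ring. In the allyl bromide, C7 is a methylene carbon that carries Br2 and a vinyl group. N8-C7 forms and C7-Br2 breaks. The left side shows two neutral molecules, and the right side shows an ammonium cation with a bromide ion.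

The forecaster pictured N8 attacking C7 from the backside. It reasoned that two neutral molecules turning into two ions would be costly. It reasoned that the vinyl group should help and that bromide should leave readily. The forecaster assumed the amide hydrogen could lean toward the departing bromide and ease the electronic barrier. The forecaster concluded that lost translational and rotational freedom would add a further cost to the free energy barrier. The forecaster expected C7-Br2 to be stretched beyond its reactant length at the saddle point and N8-C7 to be longer there than in the product.

Now to the calculation.

Behind both geometries and energies stands a neural network potential, OrbMol v2.

Counting starts at the isolated molecules, with gas-phase free energy (Grimme's treatment of low modes, at 298 K and 1 atm), where nothing else is named.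

For the height you asked about, the calculation returns a barrier of 41.5 kcal/mol. The barrier rests on one initial conformer.

The blind forecast of 24.0 kcal/mol for the barrier was 17.5 kcal/mol too low.

Next come the bonds themselves. Wiberg bond orders and charges stem from GFN2-xTB. The saddle point carries N8-C7 with a bond order of 0.33 at the saddle point, beside C7-Br2 with a bond order of 0.46. Between the two partners, the substrate has given up charge at the saddle point, and the allyl bromide has taken up charge at the transition state.

That brings us to the lengths, beginning with the bond to bromine. The reactant has a C7-Br2 length of 1.97 Å in the path's first minimum. At the transition state the computed structure has a C7-Br2 separation of 2.56 Å in the transition structure.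

The forecast of 2.52 Å for C7-Br2 was 0.04 Å too short.

Turning to the new bond, the product has an N8-C7 distance of 1.53 Å at the path's end. The saddle point puts the same pair of atoms at N8-C7 measuring 2.02 Å at the saddle point.

The guess of 2.08 Å for N8-C7 came out 0.06 Å too long. The potential approximates ωB97M-V/def2-TZVPD.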